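The step to be read is `O=C(c1cccc([C:1]#[N+:5][S-:7])c1)C(F)(F)F.Cl[C:8]#[CH:3]>>O=C(c1cccc(-[c:1]2[n:5][s:7][c:8](Cl)[cH:3]2)c1)C(F)(F)F`. The first molecule ends in a chain of three atoms, C1, N5 and S7. C1 carries a benzene ring, and a trifluoroacetyl group stands on that ring in the meta position. N5 in the middle bears the formal positive charge, and S7 at the end bears the formal negative one. The second molecule is an alkyne: C3 carries a hydrogen and C8 carries a chlorine. The drawn product holds a five-membered ring. C1-C3 and S7-C8 are the new bonds.

The step drawn here, read from left to right, is a 1,3-dipolar cycloaddition of a nitrile sulfide to an alkyne.

The forecaster reasoned that two pi bonds would be traded for two sigma bonds in a single event. It expected the new ring to bring aromatic stabilisation as well. The forecaster argued that the instability of the dipole would add to the driving force. All of this should appear in the reaction energy. The forecaster reasoned that the frontier orbitals of dipole and alkyne would govern the barrier. It assumed that the trifluoroacetyl group would lower both frontier orbitals of the dipole somewhat. The forecaster expected the chlorine to polarise the alkyne and to make C3 the more nucleophilic end. It judged that pairing C3 with the electrophilic carbon C1 would be the favoured match.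

Throughout, energies are given in electronic energy at ωB97M-V/def2-TZVP//B3LYP-D3(BJ)/def2-SVP in the gas phase, unless something else is named, and a barrier is counted from the separated molecules. The calculation gives a barrier of 11.9 kcal/mol in electronic energy above the separated molecules at ωB97M-V/def2-TZVP//B3LYP-D3(BJ)/def2-SVP in the gas phase. The blind forecast of 14.0 kcal/mol for the barrier in electronic energy above the separated molecules at ωB97M-V/def2-TZVP//B3LYP-D3(BJ)/def2-SVP in the gas phase came out 2.1 kcal/mol too high.

The same saddle point can be quoted in other kinds of energy. With zero-point energy it shows a barrier of 12.2 kcal/mol in electronic energy with zero-point energy above the separated molecules at ωB97M-V/def2-TZVP//B3LYP-D3(BJ)/def2-SVP in the gas phase. Enthalpy brings a barrier of 11.9 kcal/mol in enthalpy above the separated molecules at ωB97M-V/def2-TZVP//B3LYP-D3(BJ)/def2-SVP in the gas phase. The free energy of activation is the difference in Gibbs free energy between the transition state and the starting point, the quantity that enters the rate constant of transition state theory. The harmonic treatment yields a barrier of 23.0 kcal/mol in free energy (harmonic, 1 atm) above the separated molecules at ωB97M-V/def2-TZVP//B3LYP-D3(BJ)/def2-SVP in the gas phase. Low modes after Grimme yield a barrier of 23.8 kcal/mol in free energy (low modes after Grimme, 1 atm) above the separated molecules at ωB97M-V/def2-TZVP//B3LYP-D3(BJ)/def2-SVP in the gas phase. A change of standard state brings a barrier of 21.1 kcal/mol in free energy (harmonic, 1 M) above the separated molecules at ωB97M-V/def2-TZVP//B3LYP-D3(BJ)/def2-SVP in the gas phase. With low modes after Grimme, that standard state brings a barrier of 21.9 kcal/mol in free energy (low modes after Grimme, 1 M) above the separated molecules at ωB97M-V/def2-TZVP//B3LYP-D3(BJ)/def2-SVP in the gas phase.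

The second starting point is the complex of the two partners. From there the calculation has a barrier of 15.8 kcal/mol in electronic energy above the complex of the two partners at ωB97M-V/def2-TZVP//B3LYP-D3(BJ)/def2-SVP in the gas phase. The same complex also serves as zero for a barrier of 18.3 kcal/mol in free energy (harmonic, 1 M) above the complex of the two partners at ωB97M-V/def2-TZVP//B3LYP-D3(BJ)/def2-SVP in the gas phase.

The last question is where the step leads. The path shows a reaction energy in electronic energy between the minima at the two ends of the path at ωB97M-V/def2-TZVP//B3LYP-D3(BJ)/def2-SVP in the gas phase that comes to -89.1 kcal/mol. It also shows a reaction energy in electronic energy between the minima at the two ends of the path at B3LYP-D3(BJ)/def2-SVP in the gas phase that comes to -80.1 kcal/mol. The two sides show a reaction energy in electronic energy between the separate, relaxed molecules of the two sides at ωB97M-V/def2-TZVP//B3LYP-D3(BJ)/def2-SVP in the gas phase that comes to -93.1 kcal/mol. The blind forecast of -75.0 kcal/mol for the reaction energy in electronic energy between the separate, relaxed molecules of the two sides at ωB97M-V/def2-TZVP//B3LYP-D3(BJ)/def2-SVP in the gas phase came out 18.1 kcal/mol too high.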